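A: Here is the step as drawn: `C[C:2]([O:5][C@@H:1](C(F)F)[CH:7]=[CH2:9])=[NH:6]>>C[C:2](=[O:5])[NH:6][CH2:9]/[CH:7]=[CH:1]\C(F)F`. On the left, C2 carries a methyl group, is bonded to O5 and is doubly bonded to N6, which bears one hydrogen. O5 links C2 to C1. C1 carries a difluoromethyl group, one hydrogen and the vinyl unit of C7 and C9, with C9 as its methylene end.

B: Which bonds must change between the two sides?

A: N6-C9 forms and O5-C1 breaks. C2-O5 rises to a double bond, N6-C2 drops to a single bond, C1-C7 rises to a double bond and C7-C9 drops to a single bond.

As drawn, from left to right, this step is a [3,3]-sigmatropic rearrangement of an allylic imidate to an amide (the Overman type).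

B: Where do the structures come from?

A: The saddle point and the minima on both sides were optimised at B3LYP-D3(BJ)/def2-SVP. At the saddle point the reacting atoms form a ring of six atoms, in a chair. Every other level is a single point on those geometries.

B: Two questions are open, then. How high is the barrier at each level? And how far does each of those barriers stand from the one at the level of the geometry?

A: What follows is electronic energy at B3LYP-D3(BJ)/def2-SVP in the gas phase, with each barrier counted from the reactant at its lowest located minimum, wherever nothing else is named. On that footing the step has a barrier that comes to 36.4 kcal/mol in electronic energy above the reactant at its lowest located minimum at B3LYP-D3(BJ)/def2-SVP in the gas phase.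

B: And the single points?

A: The first gives a barrier that comes to 35.5 kcal/mol in electronic energy above the reactant at its lowest located minimum at B3LYP-D3(BJ)/6-31G(d)//B3LYP-D3(BJ)/def2-SVP in the gas phase. The second brings a barrier that comes to 40.0 kcal/mol in electronic energy above the reactant at its lowest located minimum at PBE0-D3(BJ)/def2-TZVP//B3LYP-D3(BJ)/def2-SVP in the gas phase. The third yields a barrier that comes to 42.2 kcal/mol in electronic energy above the reactant at its lowest located minimum at ωB97X-D/def2-SVP//B3LYP-D3(BJ)/def2-SVP in the gas phase. The fourth has a barrier that comes to 43.7 kcal/mol in electronic energy above the reactant at its lowest located minimum at M06-2X/6-311+G(d,p)//B3LYP-D3(BJ)/def2-SVP in the gas phase.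

B: Now the two ends of the path. What separates reactant and product at each level?

A: The calculation starts from a reaction energy of -19.1 kcal/mol in electronic energy between the reactant and the product, each at its lowest located minimum at B3LYP-D3(BJ)/def2-SVP in the gas phase. In the same order of single points, the first gives a reaction energy of -17.5 kcal/mol in electronic energy between the reactant and the product, each at its lowest located minimum at B3LYP-D3(BJ)/6-31G(d)//B3LYP-D3(BJ)/def2-SVP in the gas phase. Next stands a reaction energy of -17.4 kcal/mol in electronic energy between the reactant and the product, each at its lowest located minimum at PBE0-D3(BJ)/def2-TZVP//B3LYP-D3(BJ)/def2-SVP in the gas phase. Then comes a reaction energy of -19.8 kcal/mol in electronic energy between the reactant and the product, each at its lowest located minimum at ωB97X-D/def2-SVP//B3LYP-D3(BJ)/def2-SVP in the gas phase. The last entry is a reaction energy of -15.4 kcal/mol in electronic energy between the reactant and the product, each at its lowest located minimum at M06-2X/6-311+G(d,p)//B3LYP-D3(BJ)/def2-SVP in the gas phase.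

B: Back to the barrier, then, with each single point set against the level of the geometry. Take them in that order.

A: Going from B3LYP-D3(BJ)/def2-SVP to B3LYP-D3(BJ)/6-31G(d)//B3LYP-D3(BJ)/def2-SVP, in electronic energy in the gas phase, moves the barrier, counted from the reactant at its lowest located minimum, by 0.9 kcal/mol: the two values count as about the same.

B: The second?

A: Going from B3LYP-D3(BJ)/def2-SVP to PBE0-D3(BJ)/def2-TZVP//B3LYP-D3(BJ)/def2-SVP, in electronic energy in the gas phase, raises the barrier, counted from the reactant at its lowest located minimum, by 3.6 kcal/mol.

B: The third?

A: Going from B3LYP-D3(BJ)/def2-SVP to ωB97X-D/def2-SVP//B3LYP-D3(BJ)/def2-SVP, in electronic energy in the gas phase, raises the barrier, counted from the reactant at its lowest located minimum, by 5.8 kcal/mol.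

B: And the fourth?

A: Going from B3LYP-D3(BJ)/def2-SVP to M06-2X/6-311+G(d,p)//B3LYP-D3(BJ)/def2-SVP, in electronic energy in the gas phase, raises the barrier, counted from the reactant at its lowest located minimum, by 7.3 kcal/mol.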